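`COC(=O)[N-:7][N+:6](C)=[CH2:3].N#CC[CH:5]=[CH2:2]`

Two bonds have to be made, C3-C2 and N7-C5, and none is broken outright in `COC(=O)[N-:7][N+:6](C)=[CH2:3].N#CC[CH:5]=[CH2:2]>>COC(=O)[N:7]1[N:6](C)[CH2:3][CH2:2][C@@H:5]1CC#N`. The step drawn here, read from left to right, is a 1,3-dipolar cycloaddition of an azomethine imine to an alkene. In the azomethine imine, N6 bears a formal positive charge, a methyl group and a double bond to the methylene carbon C3. N7, bonded to N6, bears the formal negative charge and a methyl ester group, attached through its carbonyl carbon. The alkene is a terminal one: C2 is its methylene end, and C5 carries one hydrogen and a cyanomethyl group. The pairing of atoms joins the methylene carbon C3 to the methylene carbon C2 and places N7 on the substituted carbon C5. C3-N6 drops to a single bond, and C2-C5 drops to a single bond. Both formal charges are gone in the product, a neutral five-membered ring of N7, N6, C3, C2 and C5. In that ring, C5 is a stereocentre, drawn with one configuration. The geometries are those optimised in the gas phase, and a solvent model enters by single-point energies on them; the barriers told here are electronic energies, all at B3LYP-D3(BJ)/def2-SVP; every barrier is taken from the separated molecules. The path computed for this step runs through the endo saddle point. For this step the calculation gives a barrier of 3.7 kcal/mol in a conductor-like polarizable continuum model of acetonitrile and of 2.8 kcal/mol in the SMD (solvation model based on density) continuum model of acetonitrile, a shift of -0.9 kcal/mol with the change of model. With 247 steps of this class counted, a median shift of -0.7 kcal/mol is found, and a span of -1.2 kcal/mol to -0.4 kcal/mol for eight of ten; this step, itself counted, lies within that span. With a further step of the class in view, take 0.7 kcal/mol off the value in the conductor-like model of acetonitrile, and the result estimates that step's barrier in the SMD model of acetonitrile; that estimate has a margin of 0.5 kcal/mol, the span's greatest distance from the median; that margin is on the change of model alone; the margin of this class is larger than half of its median shift (0.5 kcal/mol against 0.7 kcal/mol): in eight of ten counted steps the barrier shifts the same way, by -1.2 kcal/mol at one end and -0.4 kcal/mol at the other. Carried out on this step, the rule gives 3.7 kcal/mol less 0.7 kcal/mol, that is 3.0 kcal/mol; in the SMD model of acetonitrile the calculation finds 2.8 kcal/mol, a distance of 0.2 kcal/mol, inside the margin; with nothing taken off the gap would be 0.9 kcal/mol. On the same geometries the more reliable ωB97M-V/def2-TZVP puts this step's gas-phase barrier 7.1 kcal/mol higher than B3LYP-D3(BJ)/def2-SVP does.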